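`Fc1ccc([N:4]=[N+:3]=[N-:1])cc1.N#C[C:6](C#N)=[CH2:2]>>N#C[C:6]1(C#N)[N:4](c2ccc(F)cc2)[N:3]=[N:1][CH2:2]1`

`C[Si](C)(C)[N:4]=[N+:3]=[N-:1].N#C[C:6](C#N)=[CH2:2]>>C[Si](C)(C)[N:4]1[N:3]=[N:1][CH2:2][C:6]1(C#N)C#N`

As drawn, from left to right, either reaction is a 1,3-dipolar cycloaddition of an azide to an alkene.

Both reactions use the same alkene, a two-carbon unit with a bare methylene end, C2, and a C6 end that carries two cyano groups. Both also use an azide, an unbranched chain of three nitrogens: N4 carries the substituent, N3 is the middle atom and N1 is the free end. As drawn, N3 bears a positive formal charge and N1 a negative one. Two bonds form in each reaction: N4-C6 and N1-C2. No bond breaks outright in the drawing. N4-N3 drops to a single bond, and C6-C2 drops to a single bond.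

The one thing changed is the group on N4. In the 4-fluorophenyl member, N4 is bonded to a carbon of a benzene ring, and the fluorine stands para to N4 on that ring. In the trimethylsilyl member, N4 is bonded to a silicon atom that carries three methyl groups. In each member the group sits directly on a reacting atom, the nitrogen that gains the bond to C6.

Each product is an uncharged five-membered ring that runs N4, N3, N1, C2, C6 and back to N4. It has a double bond between N3 and N1, a methylene at C2, and both cyano groups on C6. The changed group stays on N4 in the ring.

Which barrier is the lower is said only for gaps over 1.0 kcal/mol; each structure is optimised at B3LYP-D3(BJ)/def2-SVP, and the harmonic frequencies are computed on it at the same level; the numbers compared are barriers at B3LYP-D3(BJ)/def2-SVP in the gas phase; either member's barrier starts from the separated molecules; a free energy here means 298.15 K and an ideal gas at 1 atm for every molecule; at the saddle point the two molecules move as one: of two molecules' translation and rotation only one molecule's is left, and the free energy counts that loss where the electronic energy does not.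

In electronic energy, the 4-fluorophenyl member has a barrier of 10.2 kcal/mol and the trimethylsilyl member one of 10.4 kcal/mol; the gap, 0.2 kcal/mol, is too close to call.

The 4-fluorophenyl member comes to a barrier of 23.2 kcal/mol in free energy, the trimethylsilyl member to one of 24.9 kcal/mol; the 4-fluorophenyl member's is the lower by 1.7 kcal/mol.

From electronic energy to free energy the 4-fluorophenyl member's barrier moves by +13.0 kcal/mol and the trimethylsilyl member's by +14.5 kcal/mol; with its sign, as the trimethylsilyl member's barrier less the 4-fluorophenyl member's, the gap reads +0.2 kcal/mol and then +1.7 kcal/mol: a move of 1.5 kcal/mol.

Across 490 counted pairs of 505 reactions in this class, the median size of a barrier's move is 13.8 kcal/mol, that of a gap's move 0.5 kcal/mol; 1.0 kcal/mol or less holds for eight of ten gaps; the order that is called in electronic energy, in 278 pairs, stands in free energy in 222, is turned round in none and is too close to call in 56; this pair is one of those counted.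

Should a further pair of this class come up, the estimate of the gap in free energy is the gap in electronic energy, to within 1.0 kcal/mol in eight cases of ten; the barriers themselves move at least twice as far: 13.8 kcal/mol in the median against 0.5 kcal/mol; how true the harmonic treatment is lies outside these numbers.

The gap of this pair moves by 1.5 kcal/mol, which lies beyond the 1.0 kcal/mol of eight in ten; too close to call in electronic energy, the pair's order is called in free energy: the 4-fluorophenyl member has the lower barrier.

How often such an estimate holds was counted on some computed cases of the class; for further cases it may hold less often.

B3LYP-D3(BJ)/def2-SVP puts the electronic barriers too low: on the same geometries ωB97M-V/def2-TZVP gives 17.3 kcal/mol for the 4-fluorophenyl member and 17.3 kcal/mol for the trimethylsilyl member.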